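`C[N:1]1[C:7](=[O:2])[C:9](=O)[C:5](Cl)=[C:8]1c1ccncc1`

The reactant is a five-membered ring with a methyl group on its nitrogen and two adjacent carbonyl groups. N1 holds the methyl group and is bonded to the carbonyl carbon C7, whose oxygen is O2. C7 is also bonded to C9, a second carbonyl carbon. C9 is bonded to C5, which bears the chlorine, and C5 is double-bonded to C8, which bears the pyridine ring and is bonded to N1.

The step as drawn is `C[N:1]1[C:7](=[O:2])[C:9](=O)[C:5](Cl)=[C:8]1c1ccncc1>>C/[N:1]=[C:8](\c1ccncc1)[C:5](Cl)=[C:9]=O.[C-:7]#[O+:2]`.

As drawn, from left to right, this step is a loss of carbon monoxide from a pyrrole-2,3-dione to an imidoylketene.

Two bonds break, N1-C7 and C7-C9, so C7 leaves with O2 as carbon monoxide. In the drawn chain, N1-C8 rises to a double bond, C5-C8 drops to a single bond, and C9-C5 rises to a double bond, while in the departing carbon monoxide C7-O2 rises to a triple bond.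

The forecaster reasoned that C7-C9 would stretch first, since a link between two carbonyl carbons should be weak. The amide bond N1-C7 was expected to resist stretching and to give way only once the ketene was largely formed. The forecaster concluded that a second phase of bond breaking would come behind the transition state. The forecaster judged that the transition state would lie roughly midway. The forecaster expected a barrier raised by the amide bond that would have to go and eased by the weak dicarbonyl link.

The path itself can now be followed. What follows is electronic energy at B3LYP-D3(BJ)/def2-SVP in the gas phase wherever nothing else is named, with each barrier counted from the minimum at the reactant end of the path. Bond orders are Wiberg bond orders in the IAO basis. Attention goes to the atoms around C7, with N1-C7 and C7-C9 as the bonds to inspect: 51% into the stretch of the path in which the bonds change, the electronic energy at B3LYP-D3(BJ)/def2-SVP in the gas phase stands at 49.1 kcal/mol above the minimum at the reactant end of the path; N1-C7 is 2.05 Å long (bond order 0.36), C7-C9 is 2.16 Å long (0.33).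

Where does the transition state lie? The transition state comes at 61% of the stretch of the path in which the bonds change. The blind forecast that the transition state would be central does not hold: judged by how far the bond changes have come at the transition state, 77% on average (under 40% early, over 60% late), the transition state is late; the per cent of the stretch says where it lies on the way, which is another measure.

For the height of the barrier, the calculation gives a 46.9 kcal/mol barrier in electronic energy above the minimum at the reactant end of the path at ωB97M-V/def2-TZVP//B3LYP-D3(BJ)/def2-SVP in the gas phase. Next to it stands a 49.9 kcal/mol barrier in electronic energy above the minimum at the reactant end of the path at B3LYP-D3(BJ)/def2-SVP in the gas phase. The blind forecast of 36.0 kcal/mol for the barrier in electronic energy above the minimum at the reactant end of the path at B3LYP-D3(BJ)/def2-SVP in the gas phase came out 13.9 kcal/mol too low.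

Do N1-C7 and C7-C9 change together or one after the other? N1-C7 is half changed at 36% of the stretch of the path in which the bonds change, and C7-C9 is half changed at 43% of that stretch. The blind forecast that C7-C9 would change before N1-C7 along the path is one that these numbers lean against: they put N1-C7 ahead, though not by enough on every measure for a firm call.

As for the shape of the energy profile, the forecast that the path would run in two stages does not hold: the path has a single stage.

Once more the atoms to inspect are N1, C7 and C9: 99% into the stretch of the path in which the bonds change, the electronic energy at B3LYP-D3(BJ)/def2-SVP in the gas phase stands at 46.4 kcal/mol above the minimum at the reactant end of the path; N1-C7 is 2.53 Å long (bond order 0.10), C7-C9 is 2.77 Å long (0.04). At 99% of that stretch the path is not yet at its end: the energy there lies 4.3 kcal/mol above the minimum at the product end of the path. The step carries a 42.1 kcal/mol reaction energy in electronic energy between the minima at the two ends of the path at B3LYP-D3(BJ)/def2-SVP in the gas phase. This step's reaction energy is better taken from ωB97M-V/def2-TZVP, which on the same geometries gives +33.3 kcal/mol.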